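Look at what sits on the reacting atoms in `[CH:6]#[N+:2][S-:9].CO[C:1]#[CH:4]>>CO[c:1]1[cH:6][n:2][s:9][cH:4]1`: on the alkyne, C1 carries a methoxy group through its oxygen and C4 carries a hydrogen, and on the other partner C6 carries a hydrogen while S9 carries nothing beyond its bond to N2. The step drawn here, read from left to right, is a 1,3-dipolar cycloaddition of a nitrile sulfide to an alkyne. Take the nitrile sulfide `[CH:6]#[N+:2][S-:9]` end to end. It is a chain of three heavy atoms, C6, N2 and S9, with C6 joined to N2 by a triple bond and N2 joined to S9 by a single bond. N2 bears a formal positive charge and S9 a formal negative charge, and the molecule has no other substituent. The alkyne `[CH:4]#[C:1]OC` is a chain too: a methyl group on oxygen, that oxygen on C1, and C1 joined to C4 by a triple bond. C1 is the substituted end of that triple bond and C4 the terminal end. The two ends of the three-atom chain meet the two ends of the triple bond. C6 pairs with C1, and the C6-C1 bond forms between two carbons. S9 pairs with C4, and the S9-C4 bond forms. New on the right, in `CO[c:1]1[cH:6][n:2][s:9][cH:4]1`, is a five-membered ring of C1, C6, N2, S9 and C4, closed by those two bonds, with the formal charges gone; C6-N2 and C1-C4 are now ring bonds, C1 keeps the methoxy group, and C6 and C4 each keep their hydrogen. Counted from the separated molecules: electronic energies, gas phase, geometries from B3LYP-D3(BJ)/def2-SVP throughout. Between B3LYP/def2-SVP and B3LYP-D3(BJ)/def2-SVP this step's barrier moves by -4.7 kcal/mol: from 11.2 kcal/mol to 6.5 kcal/mol. Among the 298 steps of its class computed alike the median move is -8.1 kcal/mol; between -10.0 kcal/mol and -6.1 kcal/mol lie eight of ten: this step lies over the upper end of that span. Add the class's median to a barrier at B3LYP/def2-SVP: in eight of ten or more of these steps the sum lay within 2.0 kcal/mol of the barrier at B3LYP-D3(BJ)/def2-SVP; on a next step of the class allow for as much. For this step the sum is 3.1 kcal/mol and the barrier at B3LYP-D3(BJ)/def2-SVP 6.5 kcal/mol: 3.4 kcal/mol apart, outside the allowance.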